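The groups on the reacting atoms can be read straight from the drawing: `O=[N+]([O-])c1ccc([C:8]#[N+:7][CH2-:6])cc1.N#CC[C:5]#[CH:4]>>N#CC[C:5]1=[CH:4][C:8](c2ccc([N+](=O)[O-])cc2)=[N:7][CH2:6]1`. As drawn, from left to right, this step is a 1,3-dipolar cycloaddition of a nitrile ylide to an alkyne.

C8 carries a benzene ring with a nitro group at the para position, and it is triply bonded to N7, which bears a formal plus charge. N7 also holds C6, a methylene end with a formal minus charge and nothing on it but two hydrogens. On the other molecule, C4 is the terminal alkyne carbon and has one hydrogen. C5, its partner in the triple bond, carries a methylene group that ends in a cyano group. The cyano group is thus one carbon removed from C5, and the nitro group is attached to the ring, with no direct bond to C8.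

Two bonds form. C8-C4 joins the carbon with the aryl group to the alkyne carbon with the hydrogen, and C6-C5 joins the methylene end to the alkyne carbon with the side chain. The drawn product holds a five-membered ring with one nitrogen in it. C4 and C5, triply bonded in the alkyne, are doubly bonded in that ring, and the ring nitrogen is doubly bonded to the carbon with the aryl group. C4 keeps its hydrogen and C6 keeps both of its. The nitro group and the cyano group are drawn the same on both sides of the arrow.

Throughout, energies are given in electronic energy at B3LYP-D3(BJ)/def2-SVP in the gas phase and a barrier is counted from the complex of the two partners, unless something else is named. Likewise, the charges are IAO charges and the bond orders are of Wiberg's kind, in the IAO basis.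

Where on the path does the transition state lie? The transition state comes at 28% of the stretch of the path in which the bonds change. How far have the bond changes come at that point? Judged by how far the bond changes have come at the transition state, 19% on average (under 40% early, over 60% late), the transition state is early; the per cent of the stretch says where it lies on the way, which is another measure. Which of the two new bonds has come further there? C8-C4 and C6-C5 are about equally far along at the transition state. The atoms to watch are C8 and C4 on one side, C6 and C5 on the other. 28% of the way along the stretch of the path in which the bonds change, the electronic energy at B3LYP-D3(BJ)/def2-SVP in the gas phase lies 13.0 kcal/mol above the complex of the two partners; C8-C4 measures 2.37 Å (bond order 0.22), C6-C5 measures 2.58 Å (0.19).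

How high is the top for anyone planning to run this? The calculation finds a 13.0 kcal/mol barrier in electronic energy above the complex of the two partners at B3LYP-D3(BJ)/def2-SVP in the gas phase. Right beside it stands a 15.0 kcal/mol barrier in electronic energy above the complex of the two partners at ωB97M-V/def2-TZVP//B3LYP-D3(BJ)/def2-SVP in the gas phase.

Do C8-C4 and C6-C5 change one after the other, or do they change together? Along the path C6-C5 and C8-C4 change together. The path has a single stage.

Stay with C8-C4 and C6-C5 for the next point. 99% of the way along the stretch of the path in which the bonds change, the electronic energy at B3LYP-D3(BJ)/def2-SVP in the gas phase lies 65.1 kcal/mol below the complex of the two partners; C8-C4 measures 1.64 Å (bond order 1.00), C6-C5 measures 1.59 Å (0.98). The path goes on beyond the point at 99% of that stretch: the energy there is still 21.7 kcal/mol above the minimum at the product end of the path. The calculation gives a -86.8 kcal/mol reaction energy in electronic energy between the minima at the two ends of the path at B3LYP-D3(BJ)/def2-SVP in the gas phase.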